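Look at what sits on the reacting atoms as drawn, with the labels in front of you: `c1ccc([C:6]#[N+:8][N-:1][CH:3]=[CH2:5])nc1>>c1ccc([C:6]2=[N:8][N:1]=[CH:3][CH2:5]2)nc1`. The step drawn here, read from left to right, is a 1,5-electrocyclisation of an N-vinyl nitrile imine.

What sits on C6? A pyridine ring, joined through the ring carbon next to the ring nitrogen, and beyond that ring C6 has only its triple bond to N8. N8 carries the formal positive charge, and it is bonded to N1, which carries the formal negative charge. N1 bears the vinyl group: C3, with one hydrogen, joined by a double bond to C5, the terminal carbon with its two hydrogens. Read along the reactant and you have an open chain of five heavy atoms, C6, N8, N1, C3 and C5, with the pyridine ring as the one substituent on that chain.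

Where are the two ends of the chain? At C6 and C5, and these are the atoms that meet. C6-C5 forms, and this new bond closes the chain. Which other bonds change as drawn? C6-N8 drops from a triple to a double bond. C3-C5 drops to a single bond. N1-C3 rises to a double bond.

What do you have in the product? A five-membered ring with two adjacent nitrogens, free of formal charges, in which C5 is now a methylene carbon between C3 and C6. C3 keeps its hydrogen, and C6 keeps the pyridine ring.

The geometries come from B3LYP-D3(BJ)/def2-SVP; the barriers, electronic energies in the gas phase, count from the reactant at its lowest located minimum. This step's barrier is 18.1 kcal/mol at B3LYP-D3(BJ)/def2-SVP and 14.2 kcal/mol at ωB97M-V/def2-TZVP: it moves by -3.9 kcal/mol. The 100 steps of its class computed alike show -3.4 kcal/mol in the median for that change, eight of ten between -4.6 kcal/mol and -2.9 kcal/mol: this step lies inside that span. What to allow for on a next step of this class computed alike: 1.2 kcal/mol around the barrier at B3LYP-D3(BJ)/def2-SVP with the class's median added, as in eight of ten or more of these steps. On this step itself 18.1 kcal/mol with the median added gives 14.7 kcal/mol, 0.5 kcal/mol from the 14.2 kcal/mol at ωB97M-V/def2-TZVP: within that allowance; taken as it is, the barrier at B3LYP-D3(BJ)/def2-SVP misses that at ωB97M-V/def2-TZVP by 3.9 kcal/mol; this step is one of the 100 steps counted.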